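`C=CC[N+:8](=[CH2:4])[O-:2].Br[C:3]#[CH:7]`

Two bonds have to be made here, C4-C7 and O2-C3, and you find both ends of each in `C=CC[N+:8](=[CH2:4])[O-:2].Br[C:3]#[CH:7]>>C=CC[N:8]1[CH2:4][CH:7]=[C:3](Br)[O:2]1`. The step drawn here, read from left to right, is a 1,3-dipolar cycloaddition of a nitrone to an alkyne. What are the two molecules on the left? `C=CC[N+:8](=[CH2:4])[O-:2]` is the nitrone: N8 carries a formal positive charge, O2 a formal negative charge, C4 is its methylene end, double-bonded to N8, and an allyl group stands on N8. `[CH:7]#[C:3]Br` is bromoacetylene, with C3 and C7 joined by a triple bond; the bromine stands on C3 and a hydrogen on C7. What is on the right? One molecule, `C=CC[N:8]1[CH2:4][CH:7]=[C:3](Br)[O:2]1`, a five-membered ring of N8, C4, C7, C3 and O2, with both formal charges gone. And what has to be broken? No atom pair comes apart as drawn. C4-N8 drops to a single bond, and C7-C3 drops from a triple to a double bond. The new bond O2-C3 puts the oxygen on the bromine-bearing carbon, and the new bond C4-C7 joins the methylene end to the carbon with the hydrogen.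

Throughout this class two molecules become one; a reaction energy here is the product side's energy less the reactant side's, taken between the separate, relaxed molecules of the two sides; a single level serves throughout, B3LYP-D3(BJ)/def2-SVP in the gas phase, for geometries and harmonic frequencies too; 298.15 K, every species an ideal gas at 1 atm. In electronic energy the reaction energy is -54.8 kcal/mol, in free energy -39.3 kcal/mol: this step's correction comes to +15.5 kcal/mol. Two molecules end as one, so free motion has turned into vibration: the entropy term alone comes to +13.0 kcal/mol; the rest of the correction, +2.5 kcal/mol, is zero-point energy and thermal enthalpy. Over 22,021 computed steps of every class in which two molecules become one (up to 28 non-hydrogen atoms), the corrections centre on a median of +18.1 kcal/mol, with four in five between +16.1 kcal/mol and +19.7 kcal/mol; without a class to go by, the estimate is the electronic reaction energy plus 18.1 kcal/mol, give or take 2.0 kcal/mol. That count is mostly of cycloadditions, though, and a whole class of any kind can lie outside its margin, often at about 15 kcal/mol. For the 422 steps counted in this class alone the correction has a median of +16.9 kcal/mol and spans +15.4 kcal/mol to +18.3 kcal/mol in four cases of five; this step's own correction lies inside that range. The reaction energy in free energy of a further step of this class is estimated by its electronic reaction energy plus 16.9 kcal/mol, the margin being 1.5 kcal/mol, that range's farthest reach from its median; it is the correction's spread that the margin measures: how accurate the reaction energy is at this level is another matter. This step by the coarser rule: -36.7 kcal/mol, against -39.3 kcal/mol from the calculation, a gap of 2.6 kcal/mol, outside that rule's margin of 2.0 kcal/mol. Worked with the class's median, -54.8 kcal/mol plus 16.9 kcal/mol comes to -37.9 kcal/mol, 1.4 kcal/mol from the computed -39.3 kcal/mol, inside the class's margin of 1.5 kcal/mol; of the two the class's rule lands nearer.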